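`C[C:2]1=[N+:7]([O-:4])CCC1.CC[C:3]#[C:8]C>>CC[C:3]1=[C:8](C)[C@@:2]2(C)CCC[N:7]2[O:4]1`

`C[C:2]1=[N+:7]([O-:4])CCC1.CO[C:3]#[C:8]C>>CO[C:3]1=[C:8](C)[C@:2]2(C)CCC[N:7]2[O:4]1`

The two reactions shown share their class: either one, taken from left to right as drawn, is a 1,3-dipolar cycloaddition of a nitrone to an alkyne.

The left-hand side of the ethyl member and of the methoxy member holds one and the same nitrone: a five-membered ring in which C2 carries a methyl group and is double-bonded to N7, and N7 carries O4, with a positive formal charge on N7 and a negative one on O4. The second molecule on the left-hand side is in each case an alkyne with the triple bond C8-C3, and C8 carries a methyl group. The right-hand side holds a single molecule with two rings that share C2-N7. Two bonds are new there: C2-C8 forms and O4-C3 forms, and these close a five-membered ring of C2, C8, C3, O4 and N7. C2-N7 drops to a single bond, C8-C3 is a double bond on the right-hand side, and the formal charges on N7 and O4 are gone. The one group that is changed stands on C3, itself an atom whose bonds change: an ethyl group, attached through carbon, in the ethyl member, and a methoxy group, attached through oxygen, in the methoxy member. On the left-hand side C3 is an alkyne carbon; on the right-hand side it is a ring carbon bonded to O4.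

Lower means more negative or less positive, and a lower member is named only where the two differ by more than 1.0 kcal/mol; reactants and products keep the structures optimised at B3LYP-D3(BJ)/def2-SVP, at whichever level their energy is computed; the reaction energies compared are electronic ones, for the gas phase; one definition serves both members: right-hand side less left-hand side, taken between the separate, relaxed molecules of the two sides.

For the reaction energy at M06-2X/def2-TZVP the calculation returns -42.5 kcal/mol for the ethyl member and -51.9 kcal/mol for the methoxy member: the methoxy member is lower in reaction energy by 9.4 kcal/mol.

At ωB97M-V/def2-TZVP the reaction energy of the ethyl member is -46.5 kcal/mol and that of the methoxy member -56.3 kcal/mol; the methoxy member's reaction energy is the lower of the two, by 9.8 kcal/mol.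

The methoxy member's reaction energy less the ethyl member's equals the energy of an exchange on paper, in which the methoxy member's reaction runs forwards and the ethyl member's backwards.

The step from M06-2X/def2-TZVP to ωB97M-V/def2-TZVP changes the reaction energy of the ethyl member by -4.0 kcal/mol and that of the methoxy member by -4.4 kcal/mol; with its sign, the difference is -9.4 kcal/mol before and -9.8 kcal/mol after the change, 0.4 kcal/mol apart.

For this class the count runs over 293 pairs, which draw on 297 reactions: a reaction energy shifts by 2.7 kcal/mol in the median, a difference by 0.3 kcal/mol (sizes only); eight in ten differences change by 0.6 kcal/mol at most; for the 196 pairs that can be ranked at M06-2X/def2-TZVP, the ranking at ωB97M-V/def2-TZVP is the same in 183, reversed in none and too close to call in 13; this pair is part of that count.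

For one more pair from the class, take the difference at ωB97M-V/def2-TZVP to be its value at M06-2X/def2-TZVP: within 0.6 kcal/mol of that value eight times out of ten; the ranking is kept in 183 of 196 ranked pairs; for a single reaction energy the median shift is 2.7 kcal/mol, two times the difference's 0.3 kcal/mol or more; what is measured is the change of level, not the error of either level.

This pair: a change of 0.4 kcal/mol in the difference, within the 0.6 kcal/mol that covers eight pairs in ten; the ranking is the same both times: the methoxy member lies lower at M06-2X/def2-TZVP and at ωB97M-V/def2-TZVP.

How often such an estimate holds was counted on some computed cases of the class; for further cases it may hold less often.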